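`CCC[C:4]1=[C:9](C#N)[C:8](=[O:2])[C:5](=[O:1])[O:7]1>>CCC[C:4]([C:9](C#N)=[C:8]=[O:2])=[O:7].[C-:5]#[O+:1]`

`N#C[C:9]1=[C:4](c2ccc(Br)cc2)[O:7][C:5](=[O:1])[C:8]1=[O:2]>>N#C[C:9]([C:4](c1ccc(Br)cc1)=[O:7])=[C:8]=[O:2].[C-:5]#[O+:1]`

Taken from left to right as drawn, the one reaction is a loss of carbon monoxide from a furan-2,3-dione to an alpha-oxoketene and so is the other.

Both the propyl member and the 4-bromophenyl member start from the same five-membered ring: C4, C9, C8, C5 and O7, closed back to C4. On the left-hand side of each stands one molecule: that ring, with a cyano group on C9, O2 double-bonded to C8, O1 double-bonded to C5, and a double bond between C4 and C9. On the right-hand side of each stand two molecules: an open-chain alpha-oxoketene, and carbon monoxide made up of C5 and O1.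

Two bonds of the ring are gone on the right: O7-C5 and C5-C8. That cuts out C5 with O1 attached and leaves the ring open. No new bond joins two atoms that were unconnected on the left; the right-hand side differs in bond orders. O7-C4 rises to a double bond, which makes O7 a ketone oxygen. C9-C4 drops to a single bond. C8-C9 rises to a double bond, which gives the ketene unit. C5-O1 rises to a triple bond in carbon monoxide.

The one group that is changed is the group on C4: a propyl chain in the propyl member, a 4-bromophenyl ring in the 4-bromophenyl member. On the left it sits on C4 as a ring carbon; on the right it sits on C4 as the ketone carbon. C4 is thus an atom whose bonds change, though it carries neither broken bond: O7 stands between it and C5.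

Which member has the lower, that is the more negative, reaction energy is said only for differences above 1.0 kcal/mol; for both members the reaction energy is taken between the separate, relaxed molecules of the two sides, right-hand side less left-hand side; reactants and products keep the structures optimised at B3LYP-D3(BJ)/def2-SVP, where their harmonic frequencies are computed as well; the reaction energies compared come from the single level B3LYP-D3(BJ)/def2-SVP, for the gas phase; in the zero-point-corrected energy each molecule's electronic energy is raised by the zero-point energy of its harmonic vibrations. In electronic energy, 23.2 kcal/mol is computed as the reaction energy of the propyl member, 26.9 kcal/mol as that of the 4-bromophenyl member, so that the propyl member lies 3.7 kcal/mol lower. In the zero-point-corrected energy the reaction energy of the propyl member is 18.9 kcal/mol and that of the 4-bromophenyl member 22.7 kcal/mol: a difference of 3.8 kcal/mol, and the propyl member lies lower. The difference, the 4-bromophenyl member's reaction energy less the propyl member's, is itself a reaction energy: that of a formal exchange, the 4-bromophenyl member's reaction run forwards and the propyl member's run backwards. On going from electronic energy to the zero-point-corrected energy the reaction energy of the propyl member shifts by -4.3 kcal/mol, the one of the 4-bromophenyl member by -4.2 kcal/mol; the difference was +3.7 kcal/mol and becomes +3.8 kcal/mol: a change of 0.1 kcal/mol. In this class, where 341 pairs of 235 reactions are counted, signs aside, the median is 4.3 kcal/mol for a reaction energy's shift and 0.1 kcal/mol for a difference's change, and 0.2 kcal/mol bounds the change in eight pairs out of ten; a lower member is named in electronic energy in 196 pairs; in the zero-point-corrected energy that member stays lower in 193, gives way in none, and the call is too close in 3; that count includes this pair. If the pair is a new one of this class, the difference in electronic energy serves as the estimate in the zero-point-corrected energy, to within 0.2 kcal/mol eight times out of ten; in 193 of the 196 ranked pairs the lower member stays the same; one reaction energy alone shifts by 4.3 kcal/mol in the median, at least double the 0.1 kcal/mol of a difference; agreement between the two settings is counted; the accuracy of the harmonic treatment is a separate matter. This pair's own difference changes by 0.1 kcal/mol between the two settings, within the rule's 0.2 kcal/mol; in electronic energy as in the zero-point-corrected energy, the lower reaction energy belongs to the propyl member.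

How often such an estimate holds was counted on some computed cases of the class; for further cases it may hold less often.

On the same geometries the more reliable ωB97M-V/def2-TZVP gives electronic reaction energies of +15.4 kcal/mol for the propyl member and +17.0 kcal/mol for the 4-bromophenyl member.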